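`CC(=O)N(C)[C:1]1=[CH:7][C@@H:9](C)[S:6](=O)(=O)[CH2:5]1`

Start with what hangs on the ring. C1 carries an amide nitrogen, and that nitrogen also bears a methyl group and an acetyl group. C7 is the ring carbon double-bonded to C1, and it has one hydrogen. C9 sits next to C7, carries a methyl group and one hydrogen, and is bonded to sulfur. C5 is a plain methylene between C1 and sulfur. S6 carries two oxygens and closes the ring between C5 and C9. The ring has five members: four carbons and one sulfur.

The step as drawn is `CC(=O)N(C)[C:1]1=[CH:7][C@@H:9](C)[S:6](=O)(=O)[CH2:5]1>>CC(=O)N(C)[C:1](/[CH:7]=[CH:9]\C)=[CH2:5].O=[S:6]=O`. As drawn, from left to right, this step is a cheletropic loss of sulfur dioxide from a 3-sulfolene to a diene. On the right-hand side C5, C1, C7 and C9 form an open chain of four carbons, still with the amide nitrogen on C1 and the methyl group on C9, and S6 leaves with its two oxygens. Two bonds break: C9-S6 and C5-S6. C9-C7 rises to a double bond, C1-C5 rises to a double bond, and C7-C1 drops to a single bond.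

From these groups one would expect the two carbon-sulfur bonds to part unequally. The forecaster reasoned that C9 is a secondary carbon, so the C9-S6 bond should be the weaker one. It argued that this carbon would also carry developing radical or cationic character more easily than C5. The forecaster thought the bigger effect would come from the nitrogen on C1. Its lone pair should feed into the ring double bond. If C9-S6 stretched first, positive character on the allyl unit through C9, C7 and C1 should spread onto that nitrogen. Stretching C5-S6 first would put the charge on a primary carbon, and the forecaster judged that much less favorable. The forecaster concluded that C9-S6 would go first and that C5-S6 would give way afterwards. It pictured one transition state and one continuous stage. The forecaster expected a central transition state with the leaving fragment largely formed. The forecaster thought the step would need real heating. It reasoned that the nitrogen should also pull the barrier down somewhat.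

Now the path itself. To follow it, one convention: unless something else is named, an energy here is an electronic energy at B3LYP-D3(BJ)/def2-SVP in the gas phase, and a barrier is counted from the minimum at the reactant end of the path. Bond orders are Wiberg bond orders in the IAO basis and charges are IAO charges.

The thing to watch on the way up is the pair of bonds to sulfur. 27% into the stretch of the path in which the bonds change, the electronic energy at B3LYP-D3(BJ)/def2-SVP in the gas phase stands at 16.2 kcal/mol above the minimum at the reactant end of the path; C9-S6 is 2.17 Å long (bond order 0.52), C5-S6 is 1.97 Å long (0.64).

Next comes the top of the path. The climb to the transition state comes to a 23.5 kcal/mol barrier in electronic energy above the minimum at the reactant end of the path at B3LYP-D3(BJ)/def2-SVP in the gas phase. Beside it stands a 38.4 kcal/mol barrier in electronic energy above the minimum at the reactant end of the path at ωB97M-V/def2-TZVP//B3LYP-D3(BJ)/def2-SVP in the gas phase. As to the height itself, the blind forecast of 29.0 kcal/mol for the barrier in electronic energy above the minimum at the reactant end of the path at B3LYP-D3(BJ)/def2-SVP in the gas phase lies 5.5 kcal/mol over the calculated value.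

Where on the path does the transition state stand? The transition state lies at 56% of the stretch of the path in which the bonds change. The blind forecast that the transition state would be central holds: judged by how far the bond changes have come, the transition state is central.

The overall shape of the path is the next thing to look at. The forecast that the path would run in one stage holds: the path has a single stage.

Do the two bonds to sulfur change at one time or one after the other? C9-S6 is half changed at 44% of the stretch of the path in which the bonds change, and C5-S6 is half changed at 54% of that stretch. On the sequence, the blind forecast that C9-S6 would change before C5-S6 along the path has the numbers leaning in its favor: they put C9-S6 ahead, though not by enough on every measure for a firm call.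

Past the top, the same two bonds to sulfur are worth a second look. 98% into the stretch of the path in which the bonds change, the electronic energy at B3LYP-D3(BJ)/def2-SVP in the gas phase stands at 14.8 kcal/mol above the minimum at the reactant end of the path; C9-S6 is 2.91 Å long (bond order 0.04), C5-S6 is 2.62 Å long (0.13). The point at 98% of that stretch is not the path's end: its energy stands 11.7 kcal/mol above the minimum at the product end of the path. The whole step comes to a reaction energy of 3.1 kcal/mol in electronic energy between the minima at the two ends of the path at B3LYP-D3(BJ)/def2-SVP in the gas phase. B3LYP-D3(BJ)/def2-SVP puts this step's reaction energy too low: on the same geometries ωB97M-V/def2-TZVP gives +17.4 kcal/mol.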